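Notes for later, one pair to keep side by side. First reaction as drawn: `C[CH2:2][C:9](=O)[C@@H:11](N)[CH:7]=O>>N[CH:11]=[C:9]=O.C[CH2:2][CH:7]=O`. Second reaction as drawn: `C[O:3][CH:6](C)[CH3:4]>>C[O+:3]=[C-:6]C.[CH4:4]`. Each has one structure on the left and two on the right, and none of these structures holds a ring.

Start with the first reaction and what goes in: `C[CH2:2][C:9](=O)[C@@H:11](N)[CH:7]=O`. Read it from the left end. A methyl group sits on C2, a methylene carbon, and the two make an ethyl group. C2 is bonded to C9, the carbonyl carbon of a ketone. C9 is bonded to C11, and C11 carries an amino group, one hydrogen and C7. C7 is the carbon of a formyl group, so the molecule is a ketone and an aldehyde on one chain of five carbons, with the amine on the carbon between the two carbonyl groups. C11 is a stereocentre: its four groups are all different, and the drawing marks its configuration.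

Now the bonds. C2-C9 breaks, which takes the ethyl group off the ketone carbon. C11-C7 breaks, which takes the formyl group off C11. C2-C7 forms, and the ethyl group ends up on the formyl carbon. C11-C9 rises to a double bond. That is one bond forming, two breaking and one changing its order, all in the same step. At the transition state the four named atoms form a ring, which runs C2, C9, C11, C7 and back to C2.

Two molecules stand on the right. One holds C11 and C9: the amino group and the hydrogen stay on C11, and C9 keeps its oxygen. That gives a ketene with an amino group at its far end, two double bonds in a row running from C11 through C9 to the oxygen. The other molecule is propanal, with the ethyl group now on C7 and the hydrogen and oxygen of C7 still in place. So the ketone has gone, the stereocentre has gone, and the aldehyde carbon has a new neighbour. Bonds to hydrogen on the left: three on the methyl group, two on C2, one on C11, two on the nitrogen, one on C7. That makes nine, and the right-hand side has the same nine, each still on the atom it started from.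

All barriers here stand at ωB97M-V/def2-TZVP on geometries from B3LYP-D3(BJ)/def2-SVP in the gas phase; each barrier is counted from the minimum at the reactant end of the path. A frequency calculation at B3LYP-D3(BJ)/def2-SVP gives the zero-point and thermal terms; the temperature is 298.15 K. The barrier of the first reaction, kind by kind, in kcal/mol: 83.3 (electronic energy), 80.7 (with zero-point energy), 80.5 (enthalpy), 81.4 (free energy, harmonic, 1 atm), 81.1 (free energy, low modes after Grimme, 1 M).

Second reaction now, and what goes in: `C[O:3][CH:6](C)[CH3:4]`. It is an ether, with a methyl group on one side of O3 and an isopropyl group on the other. C6 is the central carbon of the isopropyl group: it is bonded to O3, to H6, to C4 and to a second methyl carbon that carries no label. C4 is a plain methyl carbon. The ether oxygen is the one functional group in the whole molecule.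

The bonds again. C6-H6 breaks, and C6-C4 breaks, so C6 ends with neither its hydrogen nor that methyl group. C4-H6 forms, which joins the two departing atoms into methane. O3-C6 rises to a double bond, drawn with a plus charge on O3 and a minus charge on C6. The tally is one bond forming, two breaking and one changing its order. At the transition state three of the four named atoms, C4, C6 and H6, form a ring, and O3-C6 lies outside it.

On the right stand methane, with H6 as the fourth hydrogen on C4, and a fragment that keeps the methyl group on O3 and the remaining methyl group on C6. C6 now carries no hydrogen at all. That fragment is neutral overall, and it is the one species of the pair drawn with formal charges. Bonds to hydrogen on the left: three on the methyl group at O3, three on C4, three on the unlabelled methyl group, one at C6. That makes ten, and the right-hand side also has ten, with the former H6 now on C4.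

From electronic energy to free energy, the second reaction's barrier in kcal/mol reads 86.5 (electronic energy), 81.1 (zero-point energy added), 81.8 (enthalpy), 80.3 (free energy, harmonic, 1 atm), 80.3 (free energy, low modes after Grimme, 1 M).

Back to the two left-hand structures: each is a single neutral open-chain molecule. A move of the standard state from 1 atm to 1 M changes neither free-energy barrier: one species goes in and one saddle point comes out in each reaction. Apart from the standard state, the last step moves the first reaction's barrier by -0.3 and the second's by 0.0 kcal/mol: the low modes' treatment after Grimme.

Now the two drawings next to each other. Alike: one molecule on the left, two on the right, one bond forming, two breaking, one bond going from single to double as drawn. Also alike: in each, something shifts from one atom onto another atom that leaves with it, an ethyl group in the first reaction and a lone hydrogen in the second. Not alike: the new bond of the first reaction joins two carbons, and the new bond of the second joins a carbon and a hydrogen. The first reaction starts from two carbonyl groups and an amine, the second from an ether alone. The first ends with two uncharged molecules that each hold a carbonyl group, the second with methane and a fragment drawn with charges. Heavy atoms: eight in the first reaction, five in the second, and nitrogen appears in the first alone.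

Among the bonds that change, one or more of the bonds that form or break in the second reaction end at a hydrogen atom, in the first reaction none does; both start from one molecule and end as more than one; the two are paired because their electronic barriers lie within 5.0 kcal/mol, their heavy atoms within three, they share no molecule and are not of one class. The second reaction's barrier is the higher by 3.2 kcal/mol in electronic energy; in free energy (low modes after Grimme, 1 M) no more than 1.0 kcal/mol lies between the two. Step by step, the first reaction's barrier less the second's changes by +2.8 with zero-point energy, by -0.9 on the way to enthalpy, by +2.4 on the way to free energy and by -0.3 kcal/mol in the last step: together +4.0 kcal/mol, from -3.2 kcal/mol in electronic energy to +0.8 kcal/mol in free energy (low modes after Grimme, 1 M); a plus raises the first reaction's barrier against the second's. The largest of the four parts is that of zero-point energy; in 81 of every 100 pairs of this kind (a hydrogen at the changing bonds in one reaction alone; both from one molecule to more than one) drawn as this one is, computed alike, in which one step leads at all, the same step leads; the parts of zero-point energy and of the step to enthalpy have opposite signs. With zero-point energy the second reaction's barrier changes by -5.4 and the first reaction's by -2.6 kcal/mol: the lower step, by 2.8 kcal/mol, is the second reaction's.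

C6-H6 sits on the central carbon of the isopropyl group in the second reaction as drawn, the carbon bonded to O3. In the calculation, above 2,500 cm-1 the first reaction has nine modes in the reactant and nine at the saddle point, the second ten and nine; in both the first count equals the number of bonds to hydrogen atoms; in the second reaction one bond to hydrogen breaks, C6-H6, and one such mode is missing at the saddle point; in the first reaction none breaks and none is missing. Stretches of bonds to hydrogen on one side, everything else on the other: of the two zero-point steps the modes above 2,500 cm-1 give 0.0 in the first reaction and -3.9 kcal/mol in the second, 3.9 kcal/mol apart, the lower in the second reaction; all other modes together give -2.6 in the first and -1.5 kcal/mol in the second. For this pair of a keto aldehyde and an ether, as in 82 of 100 pairs of this kind, the reaction with a hydrogen among the atoms whose bonds form or break has the lower zero-point step; this share is counted over all pairs of the kind, and asks only which zero-point step is the lower. In the second reaction one stretch of a bond to hydrogen, a mode above 2,500 cm-1, is there in the reactant and not at the saddle point: that of the bond that breaks; its zero-point energy comes off the barrier; the modes above 2,500 cm-1 put 3.9 kcal/mol between the two zero-point steps, and all other modes together take back 1.1 kcal/mol of it.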